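`C=C[C:6](C(=O)OC)=[N+:8]=[N-:3].C1[CH:5]=[CH:1]1`

Five atoms make up the ring in which the bonds change: C6, N8 and N3 of the diazo compound `C=C[C:6](C(=O)OC)=[N+:8]=[N-:3]`, and C1 and C5 of the three-membered ring `C1[CH:5]=[CH:1]1`. C6 carries a vinyl group and a methyl ester group, and N3 is the terminal nitrogen with the formal negative charge. C6-C5 forms and N3-C1 forms in the same step. C5-C1 and C6-N8 each drop to a single bond. The product `C=C[C@:6]1(C(=O)OC)[N:8]=[N:3][C@H:1]2C[C@@H:5]12` holds the new ring joined to the old one along C5-C1.

How high is the saddle point of this step, and what does that height depend on besides the molecules themselves? A convention comes before any value: unless something else is named, an energy here is an electronic energy at ωB97M-V/def2-TZVP on geometries from B3LYP-D3(BJ)/def2-SVP in the gas phase, and a barrier is counted from the separated molecules. On that footing the climb comes out as a 12.5 kcal/mol barrier in electronic energy above the separated molecules at ωB97M-V/def2-TZVP//B3LYP-D3(BJ)/def2-SVP in the gas phase.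

What does the vibrational ground state do to this value? With it included, the calculation finds a 13.7 kcal/mol barrier in electronic energy with zero-point energy above the separated molecules at ωB97M-V/def2-TZVP//B3LYP-D3(BJ)/def2-SVP in the gas phase.

What comes next along the ladder of energies? The enthalpy of activation is the difference in heat content between the saddle point and the starting molecules, thermal terms included. For this step, going from electronic energy to enthalpy at B3LYP-D3(BJ)/def2-SVP in the gas phase moves the barrier, counted from the separated molecules, by 0.5 kcal/mol, which counts as about the same.

What happens on passing to free energy? Here going from electronic energy to free energy (harmonic, 1 atm) at B3LYP-D3(BJ)/def2-SVP in the gas phase raises the barrier, counted from the separated molecules, by 13.4 kcal/mol. The resulting value is a 25.9 kcal/mol barrier in free energy (harmonic, 1 atm) above the separated molecules at ωB97M-V/def2-TZVP//B3LYP-D3(BJ)/def2-SVP in the gas phase.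

Does the handling of the low modes matter? With that treatment switched on, the same saddle point stands at a 26.2 kcal/mol barrier in free energy (low modes after Grimme, 1 atm) above the separated molecules at ωB97M-V/def2-TZVP//B3LYP-D3(BJ)/def2-SVP in the gas phase.

What do other levels of theory say on the very same geometries? Side by side, the barrier in electronic energy above the separated molecules in the gas phase, always with the saddle point and the minima on both sides as optimised at B3LYP-D3(BJ)/def2-SVP, comes to 8.1 kcal/mol at B3LYP-D3(BJ)/def2-SVP, 7.1 kcal/mol at B3LYP-D3(BJ)/6-31G(d), 12.0 kcal/mol at M06-2X/6-311+G(d,p) and 12.5 kcal/mol at ωB97M-V/def2-TZVP. As for one of these against the level of the geometry, set against B3LYP-D3(BJ)/def2-SVP, M06-2X/6-311+G(d,p)//B3LYP-D3(BJ)/def2-SVP raises the barrier, counted from the separated molecules, by 3.9 kcal/mol, both in electronic energy in the gas phase.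

One question on the kind of energy was left open: which value belongs to the other standard state, with the low modes still treated as above? Computed that way, the step has a 24.3 kcal/mol barrier in free energy (low modes after Grimme, 1 M) above the separated molecules at ωB97M-V/def2-TZVP//B3LYP-D3(BJ)/def2-SVP in the gas phase.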